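`C[N:9]([SiH3:5])[C:8](c1ccc(C#N)cc1)=[O:7]`

How does the silyl group in this molecule get from nitrogen to oxygen, and how high is the climb?

Start with what the drawing shows. On the left, N9 carries a methyl group and the silyl group, whose silicon is Si5, and N9 is also joined to C8. C8 carries O7 by a double bond, and it also carries a benzene ring with a cyano group at the position opposite. Here is the step as drawn: `C[N:9]([SiH3:5])[C:8](c1ccc(C#N)cc1)=[O:7]>>C/[N:9]=[C:8](\c1ccc(C#N)cc1)[O:7][SiH3:5]`. On the right, Si5 stands on O7, and the methyl group still sits on N9. Si5-O7 forms and Si5-N9 breaks. N9-C8 rises to a double bond, and C8-O7 drops to a single bond. The step drawn here, read from left to right, is a 1,3-shift of a silyl group from nitrogen to oxygen.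

Now think as somebody would who has only these structures. The forecaster pictured Si5 bridging N9 and O7 at once. It reasoned that Si5-N9 would lengthen while Si5-O7 would shorten. The two bonds were expected to change together. That should give a path in one stage, through one transition state. Reactant and product were expected to be of comparable stability, so the transition state should lie about midway. The forecaster judged that the cyano group would do little to the barrier. It reasoned that the climb would be accessible but not trivial.

Now let us turn to the calculation and walk along the path from the reactant end. Unless something else is named, an energy here is an electronic energy at B3LYP-D3(BJ)/def2-SVP in the gas phase, and a barrier is counted from the minimum at the reactant end of the path. The bond orders are of Wiberg's kind, in the IAO basis.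

Keep your eye on Si5 and its two neighbours, O7 and N9. 24% into the stretch of the path in which the bonds change, the electronic energy at B3LYP-D3(BJ)/def2-SVP in the gas phase stands at 6.1 kcal/mol above the minimum at the reactant end of the path; Si5-O7 is 2.14 Å long (bond order 0.23), Si5-N9 is 1.87 Å long (0.69).

Where does the transition state lie? The transition state comes at 48% of the stretch of the path in which the bonds change. For the position of this transition state, the blind forecast that the transition state would be central holds: the two forming and breaking bonds have made 52% of their change in bond order at the transition state, on average: by that measure (under 40% early, over 60% late) it is central; where it lies on the way, in per cent of the stretch, is another measure.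

How high does the energy stand there? The calculation gives a 10.8 kcal/mol barrier in electronic energy above the minimum at the reactant end of the path at ωB97M-V/def2-TZVP//B3LYP-D3(BJ)/def2-SVP in the gas phase. Right beside it comes a 12.4 kcal/mol barrier in electronic energy above the minimum at the reactant end of the path at B3LYP-D3(BJ)/def2-SVP in the gas phase. The blind forecast of 24.0 kcal/mol for the barrier in electronic energy above the minimum at the reactant end of the path at B3LYP-D3(BJ)/def2-SVP in the gas phase lies 11.6 kcal/mol over the calculated value.

Do Si5-O7 and Si5-N9 change together or one after the other? The blind forecast that the two bonds would change together along the path is left without a verdict here. Now the shape of the path as a whole: the forecast that the path would run in one stage holds: along the path the bonds change in one stage.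

Look once more at Si5, with O7 on one side and N9 on the other. 75% into the stretch of the path in which the bonds change, the electronic energy at B3LYP-D3(BJ)/def2-SVP in the gas phase stands at 8.6 kcal/mol above the minimum at the reactant end of the path; Si5-O7 is 1.78 Å long (bond order 0.64), Si5-N9 is 2.28 Å long (0.24). The point at 75% of that stretch is not the path's end: its energy stands 4.0 kcal/mol above the minimum at the product end of the path. The step has a reaction energy of 4.6 kcal/mol in electronic energy between the minima at the two ends of the path at B3LYP-D3(BJ)/def2-SVP in the gas phase.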